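Picture what the forecaster had in front of it: the drawn diazoketone `CC(=O)OC[CH2:9][C:1](=O)[CH:2]=[N+:7]=[N-:3]`, the two drawn products `CC(=O)OC[CH2:9][CH:2]=[C:1]=O` and `[N:7]#[N:3]`, and the bonds that change. What did it lack? Every number of the calculation.

Read the structures with me. C1 is the carbonyl carbon, and it carries the methylene carbon C9 on one side and the diazo carbon C2 on the other. C2 is bonded to N7, and N7 to N3. In the products the methylene carbon sits on C2. So C9-C2 forms, C9-C1 breaks, and C2-N7 breaks to set dinitrogen free. The acetate group stands at the other end of the chain, two methylene carbons from C1.

How did the forecaster get from there to its guesses? The forecaster reasoned that the remote ester group should neither help nor hinder the shift. It expected a strongly stabilised pair of products, so that the saddle point should not lie late. The forecaster argued that the delocalisation of the diazo carbon into the carbonyl group would have to be given up at a cost. It thought that a primary alkyl group would be an indifferent migrator, and from both points it guessed its barrier. It expected the departure of dinitrogen to do the work at the saddle point, with the shift of the carbon trailing. The forecaster pictured C9 as an unsymmetrical bridge, which should still be close to C1 and further from C2. The forecaster concluded that an advanced nitrogen loss and a trailing migration would balance to a saddle point midway along the coordinate.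

Now the geometry. The migrating carbon starts with C9-C1 measuring 1.52 Å at the reactant end of the path, and the optimised saddle point has C9-C1 measuring 1.61 Å at the transition state. For this old bond, the forecast of 1.72 Å for C9-C1 was 0.11 Å too long, which counts as a hit. Where is C9 with respect to its new partner? The same structure shows C9-C2 measuring 2.22 Å. The forecast of 2.10 Å for C9-C2 was 0.12 Å too short, which counts as a hit. The bond to nitrogen goes from C2-N7 measuring 1.31 Å at the reactant end of the path to C2-N7 measuring 2.24 Å at the transition state.

How far has each bond come? A word on terms: bond orders are Wiberg bond orders in the IAO basis and charges are IAO charges, at B3LYP-D3(BJ)/def2-SVP. By that count C2-N7 has covered 86% of the way to its product bond order at the transition state, while C9-C1 has covered 19% of the way to its product bond order. For the new bond, C9-C2 has covered 18% of the way to its product bond order. On average the three forming and breaking bonds stand at 41% of their change in bond order. On the place of the saddle point along the path: the blind forecast that the transition state would be central holds: this is a central transition state.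

How high is the climb? The convention comes with it: unless something else is named, an energy here is a free energy (low modes after Grimme, 1 M) at ωB97M-V/def2-TZVP on geometries from B3LYP-D3(BJ)/def2-SVP in the gas phase, and a barrier is counted from the minimum at the reactant end of the path. The step ends with a -38.9 kcal/mol reaction energy in free energy (low modes after Grimme, 1 M) between the minima at the two ends of the path at ωB97M-V/def2-TZVP//B3LYP-D3(BJ)/def2-SVP in the gas phase. To reach the saddle point the molecule faces a barrier of 29.3 kcal/mol in free energy (low modes after Grimme, 1 M) above the minimum at the reactant end of the path at ωB97M-V/def2-TZVP//B3LYP-D3(BJ)/def2-SVP in the gas phase. As to that height, the blind forecast of 28.0 kcal/mol for the barrier in free energy (low modes after Grimme, 1 M) above the minimum at the reactant end of the path at ωB97M-V/def2-TZVP//B3LYP-D3(BJ)/def2-SVP in the gas phase was 1.3 kcal/mol too low, which counts as a hit.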